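The reactant `CC(C)([C:4](O)=[O:9])[CH:6]([NH2:3])[CH2:7]C` is an open chain in which C6 carries the amino nitrogen N3, the ethyl carbon C7 and a quaternary carbon, and that quaternary carbon carries the acid carbon C4 with its doubly bonded oxygen O9. The product `[H]/[N:3]=[CH:6]/C(C)(C)[C:4](O)([OH:9])[CH2:7]C` keeps the same skeleton around the quaternary carbon but has the ethyl group on C4. Reading one drawing against the other gives the bookkeeping. C6-C7 breaks and C7-C4 forms, so the ethyl group moves from C6 across to C4. N3-H3 breaks and O9-H3 forms, so one hydrogen leaves the nitrogen and ends on the oxygen. C6-N3 rises to a double bond, and C4-O9 drops to a single bond. The atoms H3, N3, C6, C7, C4 and O9 close a ring of six reacting atoms at the transition state.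

How high is the barrier of such a double transfer, and what can be said before this case itself is treated? A collection of related reactions supplies a starting figure. The class is defined by the bonds that form, break and change their bond order (C7-C4 and O9-H3 form, C6-C7 and N3-H3 break, and C6-N3 and C4-O9 change their bond order), by one reactant molecule and by the RGD1 data set, computed anew at B3LYP-D3(BJ)/def2-SVP; nothing else is shared by rule. The numbers of the class are counted over 47 of the reactions of this class from the RGD1 data set that we have computed anew, each with a path of our own that joins its two ends. For what comes next, energies are given in electronic energy at ωB97M-V/def2-TZVP//B3LYP-D3(BJ)/def2-SVP in the gas phase, unless something else is named, and a barrier is counted from the minimum at the reactant end of the path. The anchor taken from this collection is a median barrier of the class of 69.4 kcal/mol in electronic energy above the minimum at the reactant end of the path. The upper part of the spread is marked by a 90th-percentile barrier of the class of 89.9 kcal/mol.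

What does the card say for the present reactant? In the event, the class card's estimate of 69.3 kcal/mol for the barrier in electronic energy above the minimum at the reactant end of the path at ωB97M-V/def2-TZVP//B3LYP-D3(BJ)/def2-SVP in the gas phase, made without this reaction, came out 7.3 kcal/mol too low. How reliable is this kind of estimate across the collection? The test gives a mean absolute error of 12.1 kcal/mol for the card's own estimate of the barrier in electronic energy (the median of the other members), each member left out in turn, and for 13% of the members the left-out estimate lies within two kcal/mol of the calculated barrier.

The reaction's own path then supplies its energies. The saddle point lies at a 76.6 kcal/mol barrier in electronic energy above the minimum at the reactant end of the path at ωB97M-V/def2-TZVP//B3LYP-D3(BJ)/def2-SVP in the gas phase. The two end points are separated by a reaction energy of 17.4 kcal/mol in electronic energy between the minima at the two ends of the path at ωB97M-V/def2-TZVP//B3LYP-D3(BJ)/def2-SVP in the gas phase.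

The geometry remains. How wide is the range of the forming bonds in the collection? For the hydrogen transfer the spread runs from a 10th-percentile O9-H3 length of 1.07 Å at the transition states of the class to a 90th-percentile O9-H3 length of 1.73 Å, and for the carbon transfer the calculation finds a 10th-percentile C7-C4 length of 1.75 Å. The optimised saddle point of this reaction has 2.07 Å for C7-C4 and 1.59 Å for O9-H3 and 2.45 Å for C6-C7 and 1.08 Å for N3-H3 at the transition state. Against these values the card's length estimates can be set one bond at a time. For the new carbon-carbon bond, the class card's estimate of 1.97 Å for C7-C4 at the transition state, made without this reaction, came out 0.10 Å too short. For the new bond to oxygen, the class card's estimate of 1.57 Å for O9-H3 at the transition state, made without this reaction, came out 0.02 Å too short. For the departing ethyl carbon, the class card's estimate of 2.38 Å for C6-C7 at the transition state, made without this reaction, came out 0.07 Å too short. For the bond from nitrogen to hydrogen, the class card's estimate of 1.08 Å for N3-H3 at the transition state, made without this reaction, came out exactly right.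

Which of the four changes has come furthest at the saddle point? Here bond orders are Wiberg bond orders in the IAO basis, at B3LYP-D3(BJ)/def2-SVP. On that scale, at the transition state, C7-C4 is less advanced than C6-C7, and at the transition state, C7-C4 is further along than O9-H3. For the hydrogen, at the transition state, N3-H3 and O9-H3 are about equally far along. Along the path as a whole, the transition state is central.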